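How far along its path does the saddle point of this step lie, and does the step go with the rest of its class?

Let us take the drawing and read the groups off it: `COC(=O)[C@H]1[C@H](c2ccco2)[C@H:6]2[CH:5]=[CH:1][C@@H:7]1[C:2](=O)[O:3]2>>O=[C:2]=[O:3].COC(=O)[C@H]1[C@H](c2ccco2)[CH:6]=[CH:5][CH:1]=[CH:7]1`. On the left stands one molecule, and its two reacting carbons are C6 and C7. Each of them carries one hydrogen. C7 is bonded to C1, to the carbonyl carbon C2, and to a ring carbon that bears the methyl ester group. C6 is bonded to C5, to the ring oxygen O3, and to a ring carbon that bears a furan ring, attached through the furan carbon beside its oxygen. Neither C6 nor C7 carries a group of its own beyond that hydrogen and its ring neighbours. The ester group and the furan ring sit one atom away, on two neighbouring carbons: the ester group next to C7, the furan ring next to C6. C5 and C1 are joined by a double bond, and each carries one hydrogen. C2 carries a carbonyl oxygen as well as O3. C6 and C7 are the two bridgeheads of the cage, and three bridges of two atoms each run between them: C5 and C1, then O3 and C2, then the two carbons with the ester group and the furan ring.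

The step drawn here, read from left to right, is a retro-Diels-Alder loss of carbon dioxide from the bicyclic adduct of a 2-pyrone and an alkene.

Two bonds break: C7-C2 and C6-O3. The unit made of C2, O3 and the carbonyl oxygen leaves as carbon dioxide, and O3-C2 rises to a double bond. In the remaining ring, C7-C1 rises to a double bond, C5-C6 rises to a double bond, and C1-C5 drops to a single bond. The second product is a carbocycle of six atoms with two carbon-carbon double bonds, linked through one single bond. Its other two ring carbons still carry the ester group and the furan ring. The path was followed from the saddle point down to both ends.

Energies are electronic, at B3LYP-D3(BJ)/def2-SVP in the gas phase, counted from the minimum at the reactant end of the path; how far a bond has come means the share made of its change in Wiberg bond order between the path's two ends. The barrier comes to 31.4 kcal/mol, the reaction energy to -10.1 kcal/mol. The saddle point has C7-C2 at 1.78 Å (bond order 0.60) and C6-O3 at 2.23 Å (bond order 0.25). At the saddle point the two breaking bonds have come 54% of their way on the mean; its class, 246 steps computed alike, has a median of 54%, with eight of ten from 53% to 55%: this step lies at that median. These steps split at their median reaction energy, -9.5 kcal/mol: the more downhill half has its saddle points at a median of 54%, the other half at 54%: within a point of each other: in this class the two halves do not part; this step is of the more downhill half. Three classes, computed alike and ordered by their median reaction energies, each with that median and, behind it, the median of how far the bonds have come at its saddle points: 395 steps of the kind a 1,3-dipolar cycloaddition of a nitrile sulfide to an alkyne: -75.2 kcal/mol, 18%; this step's own class, 246 steps: -9.5 kcal/mol, 54%; 113 steps of the kind a loss of dihydrogen from a cyclohexa-1,4-diene to an arene: -2.4 kcal/mol, 48%. Of every 100 steps of this step's class 0 have the bond in C7-C2's place further along at the saddle point, 100 the one in C6-O3's place, and in 0 the two are level or no call can be made; in this step C6-O3 is the further along. Eight of ten or more of the steps of this step's class keep within one point of its median; allow for as much on a next step of the class. With the geometries unchanged, a better level, ωB97M-V/def2-TZVP, gives this step a barrier of 38.9 kcal/mol. At ωB97M-V/def2-TZVP the median reaction energy for the 1,3-dipolar cycloaddition of a nitrile sulfide to an alkyne would be about -83 kcal/mol in place of -75.2 kcal/mol.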